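`C[S@:5](=O)[O:4][CH2:3][C:9](Br)=[CH2:2]`

The methylene carbon C3 is bonded to O4, and O4 links it to S5, which bears a methyl group and a doubly bonded oxygen. On its other side C3 is joined to C9, which holds the bromine and the double bond to the methylene end C2. The step as drawn is `C[S@:5](=O)[O:4][CH2:3][C:9](Br)=[CH2:2]>>C[S@@:5](=O)([CH2:2][C:9](Br)=[CH2:3])=[O:4]`. The step drawn here, read from left to right, is a [2,3] rearrangement of an allyl sulfinate to an allyl sulfone.

Read from the two sides, C2-S5 forms and C3-O4 breaks in the same step. C9-C3 rises to a double bond, C2-C9 drops to a single bond, and O4-S5 rises to a double bond. The bromine stays on C9, and the methyl group stays on S5, which carries two doubly bonded oxygens in the product. At the saddle point the reacting atoms C2, C9, C3, O4 and S5 form a ring of five atoms. This saddle point and the minima on both sides were optimised at B3LYP-D3(BJ)/def2-SVP in gas phase, and every other level here is a single point on those geometries. How high is the barrier at the geometry's own level? How far does the number differ at each of the other levels? And how far does the reaction energy differ from level to level?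

For the energies that answer these questions, unless the sentence names something else, read every energy as electronic energy at B3LYP-D3(BJ)/def2-SVP in the gas phase and every barrier as measured from the reactant at its lowest located minimum. The shifts come first. Two of the other levels carry the functional name of the geometry's own level. For the first of these, set against B3LYP-D3(BJ)/def2-SVP, B3LYP/6-31G(d)//B3LYP-D3(BJ)/def2-SVP lowers the barrier, counted from the reactant at its lowest located minimum, by 2.1 kcal/mol (this shift includes the effect of dropping the dispersion correction); both barriers are in electronic energy in the gas phase. For the second, set against B3LYP-D3(BJ)/def2-SVP, B3LYP-D3(BJ)/def2-TZVP//B3LYP-D3(BJ)/def2-SVP lowers the barrier, counted from the reactant at its lowest located minimum, by 7.4 kcal/mol; both barriers are in electronic energy in the gas phase. The remaining two levels carry a functional name of their own. In the first case, set against B3LYP-D3(BJ)/def2-SVP, M06-2X/6-31G(d)//B3LYP-D3(BJ)/def2-SVP raises the barrier, counted from the reactant at its lowest located minimum, by 6.2 kcal/mol; both barriers are in electronic energy in the gas phase. In the second case, set against B3LYP-D3(BJ)/def2-SVP, ωB97M-V/def2-TZVP//B3LYP-D3(BJ)/def2-SVP moves the barrier, counted from the reactant at its lowest located minimum, by 0.3 kcal/mol: the two values count as about the same; both barriers are in electronic energy in the gas phase.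

Now the barriers themselves, in the same order of levels, with the geometry's own level at the head. With the saddle point and the minima on both sides kept as optimised at B3LYP-D3(BJ)/def2-SVP, the barrier in electronic energy above the reactant at its lowest located minimum in the gas phase comes to 37.3 kcal/mol at B3LYP-D3(BJ)/def2-SVP, 35.2 kcal/mol at B3LYP/6-31G(d), 29.9 kcal/mol at B3LYP-D3(BJ)/def2-TZVP, 43.5 kcal/mol at M06-2X/6-31G(d) and 37.0 kcal/mol at ωB97M-V/def2-TZVP.

The sulfone at the end of the path remains, taken in the same order. The calculation opens with a reaction energy of 4.3 kcal/mol at B3LYP-D3(BJ)/def2-SVP in the gas phase, in electronic energy, between the reactant and the product, each at its lowest located minimum. The next level gives a reaction energy of 1.4 kcal/mol at B3LYP/6-31G(d)//B3LYP-D3(BJ)/def2-SVP in the gas phase, in electronic energy, between the reactant and the product, each at its lowest located minimum, and the one behind it gives a reaction energy of -10.7 kcal/mol at B3LYP-D3(BJ)/def2-TZVP//B3LYP-D3(BJ)/def2-SVP in the gas phase, in electronic energy, between the reactant and the product, each at its lowest located minimum. The final two levels come to a reaction energy of 1.9 kcal/mol at M06-2X/6-31G(d)//B3LYP-D3(BJ)/def2-SVP in the gas phase, in electronic energy, between the reactant and the product, each at its lowest located minimum and a reaction energy of -10.8 kcal/mol at ωB97M-V/def2-TZVP//B3LYP-D3(BJ)/def2-SVP in the gas phase, in electronic energy, between the reactant and the product, each at its lowest located minimum.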